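Begin at the reactant end of the path, before any bond has started to change. Here is the whole step as drawn: `O=[C:1]=[CH:6]/[CH:9]=[CH:8]\[CH:2]=[CH:4]/C1CCC1>>O=[C:1]1[CH:6]=[CH:9][CH:8]=[CH:2][C@H:4]1C1CCC1`. The open chain on the left is `O=C=C/C=C\C=C/C1CCC1`, and the ring on the right is `O=C1C=CC=C[C@H]1C1CCC1`. The step drawn here, read from left to right, is a six-electron ring closure of a dienylketene to a cyclohexa-2,4-dienone.

What do you have on the left? Start at the oxygen and trace the chain with your pencil. The oxygen is double-bonded to C1, and C1 is double-bonded to C6: that is the ketene unit, and C1 carries no hydrogen. From C6 the chain runs on through a single bond to C9, a double bond from C9 to C8, a single bond from C8 to C2 and a double bond from C2 to C4. Count the carbons and you get six, with C1 at one end and C4 at the other.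

What sits on the reacting atoms? C1 bears the oxygen. C4 bears one hydrogen and a cyclobutyl group, a saturated ring of four carbons joined to C4 through one of its ring carbons. The neighbours C6 and C2 each bear one hydrogen, as do C9 and C8 further along the chain.

Which bond forms? One: C1-C4, the new bond between the two chain ends. It closes a ring of six carbons: C1, C6, C9, C8, C2 and C4. Does anything break? No bond is drawn as lost, and along the chain the drawing changes bond orders. C1-C6 drops to a single bond. C6-C9 rises to a double bond. C9-C8 drops to a single bond. C8-C2 rises to a double bond. C2-C4 drops to a single bond.

And what do you have on the right? C1 is now a ring ketone carbon, double-bonded to the oxygen as it was in the chain, with C6 and C4 as its ring neighbours. C4 carries four different partners, namely C1, C2, hydrogen and the cyclobutyl group, and it is drawn as a stereocentre with one configuration. The cyclobutyl group is drawn alike on both sides, still joined to C4.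

At B3LYP-D3(BJ)/def2-SVP in the gas phase: electronic energies, counted from the minimum at the reactant end of the path; a bond's progress is the share made of its change in Wiberg bond order between the path's two ends. The step has a barrier of 11.3 kcal/mol and a reaction energy of -27.2 kcal/mol. At the saddle point C1-C4 measures 2.20 Å (bond order 0.30). There the forming bond has come 30% of its way; in its class, 176 steps computed alike, the median is 26% and eight of ten lie between 24% and 29%: this step lies at the upper edge of that span, within a point of its end. Cut in two at their median reaction energy, -29.4 kcal/mol, these steps part so: the more downhill half has its saddle points at a median of 25%, the other half at 28%: in this class the bonds have come less far at the saddle points of the more downhill steps; this step is of the less downhill half. Three classes computed alike, in the order of their median reaction energies, each with that median and with the median of how far the bonds have come at its saddle points: 54 steps of the kind a [2+2] cycloaddition of a ketene with an alkyne to a cyclobutenone: -40.7 kcal/mol, 36%; this step's own class, 176 steps: -29.4 kcal/mol, 26%; 47 steps of the kind an addition of a carboxylic acid to a carbodiimide over a ring of six, giving the O-acylisourea: -5.9 kcal/mol, 48%. Within 3 points of the median of this step's class: there lie eight of ten or more of its steps, and so much a next step of the class has to allow for; less far the more downhill that next step is.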